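The question is this: for the step `COC(=O)C[N+:1](=[CH2:8])[O-:4].C/[CH:3]=[CH:2]\OC(F)(F)F>>COC(=O)C[N:1]1[CH2:8][C@H:3](C)[C@H:2](OC(F)(F)F)[O:4]1`, where on the path does the transition state lie, how high is the barrier, and what reaction energy belongs to the step?

Start with the drawn structures. In the left-hand molecule, N1 carries a formal positive charge and has three neighbours: the methylene end C8, joined to it by a double bond; the oxygen O4, which carries a formal negative charge; and a methylene group that leads on to a methyl ester. In the right-hand molecule, C3 and C2 are the two carbons of the double bond. C3 bears a methyl group and one hydrogen, while C2 bears one hydrogen and the oxygen of a trifluoromethoxy group. Each alkene carbon thus has one substituent, and the ester group stands one atom away from N1.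

As drawn, from left to right, this step is a 1,3-dipolar cycloaddition of a nitrone to an alkene.

Comparing the two sides of the arrow, C8 is bonded to C3 on the right and O4 to C2, so two bonds form: C8-C3 and O4-C2. C8-N1 drops to a single bond, and C3-C2 drops to a single bond. The formal charges on N1 and O4 are gone on the right-hand side. The product as drawn holds a ring of five atoms. Its members are N1, C8, C3, C2 and O4, with the methyl group on C3, the trifluoromethoxy group on C2 and the ester side chain on N1. The transition state in the calculation is the exo form, with the methyl group as reference group.

Three things remain open: where the transition state lies, how high it stands, and what the two new bonds measure along the way. For these the answer turns to the calculation. Here the level is B3LYP-D3(BJ)/def2-SVP in the gas phase, energies are told in electronic energy and a barrier is measured from the complex of the two partners, save where something else is named. Also, by bond order is meant the Wiberg bond order in the IAO basis.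

Where does the transition state lie? 40% of the stretch of the path in which the bonds change lies before the transition state. Judged by how far the bond changes have come at the transition state, 34% on average (under 40% early, over 60% late), the transition state is early; the per cent of the stretch says where it lies on the way, which is another measure. The path runs in one stage.

How high does it stand? The calculation gives a barrier of 15.6 kcal/mol above the complex of the two partners, in electronic energy at B3LYP-D3(BJ)/def2-SVP in the gas phase. Beside it stands a barrier of 18.6 kcal/mol above the complex of the two partners, in electronic energy at ωB97M-V/def2-TZVP//B3LYP-D3(BJ)/def2-SVP in the gas phase.

Now look at the atom pairs C8 and C3, and O4 and C2, at two points of the path. Once 49% of the stretch of the path in which the bonds change lies behind, the electronic energy at B3LYP-D3(BJ)/def2-SVP in the gas phase has come to 14.4 kcal/mol above the complex of the two partners; C8-C3 measures 2.04 Å (bond order 0.54), O4-C2 measures 2.08 Å (0.41). Next, look again at C8-C3 and O4-C2. Once 99% of that stretch lies behind, the energy has come to -22.6 kcal/mol; C8-C3 measures 1.55 Å (bond order 0.97), O4-C2 measures 1.48 Å (0.92).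

The path goes on beyond the point at 99% of that stretch: the energy there is still 7.9 kcal/mol above the minimum at the product end of the path. The calculation assigns the step a -30.5 kcal/mol reaction energy between the minima at the two ends of the path, in electronic energy at B3LYP-D3(BJ)/def2-SVP in the gas phase.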